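Take the two partners one at a time, and look at what sits on each reacting atom. What do you see in `[CH2:4]=[N+:7]([O-:1])c1ccccc1`? Its nitrogen, N7, carries a phenyl ring, the oxygen O1 and the carbon C4, and it bears a positive formal charge. O1 bears the negative formal charge and has no other neighbour. C4 is a methylene end, joined to N7 by a double bond. And the second partner, `[CH:9]#[C:3]c1ccccn1`? It is a terminal alkyne. C9 carries the one hydrogen, and C3 carries a pyridine ring, attached through the ring carbon next to the ring nitrogen.

Now you can write the step out with its labels: `c1ccc([N+:7](=[CH2:4])[O-:1])cc1.c1ccc([C:3]#[CH:9])nc1>>c1ccc([N:7]2[CH2:4][C:3](c3ccccn3)=[CH:9][O:1]2)cc1`.

As drawn, from left to right, this step is a 1,3-dipolar cycloaddition of a nitrone to an alkyne.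

What must change, going by the drawing? Two bonds form, C4-C3 and O1-C9. C4-N7 drops to a single bond. The triple bond between C3 and C9 is drawn as a double bond on the right-hand side. Count the ring on that side: it has five atoms. The pyridine ring stays on C3, the phenyl ring stays on N7, and the drawn product carries no formal charges.

You need two conventions for the walk along the path. Here the level is B3LYP-D3(BJ)/def2-SVP in the gas phase, energies are told in electronic energy and a barrier is measured from the complex of the two partners, save where something else is named. In addition, the bond orders are of Wiberg's kind, in the IAO basis.

Fix your eye on the two pairs of atoms that carry the new bonds, C4 with C3 and O1 with C9. At 25% of the stretch of the path in which the bonds change, the electronic energy at B3LYP-D3(BJ)/def2-SVP in the gas phase is 9.3 kcal/mol above the complex of the two partners, with C4-C3 at 2.45 Å (bond order 0.14), O1-C9 at 2.35 Å (0.14).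

Where does the transition state lie? The transition state comes at 42% of the stretch of the path in which the bonds change.

How far have the two forming bonds come at that point? Early or late is judged here by the bond orders: on average the two forming bonds have come 28% of their way at the transition state (early under 40%, late over 60%), which makes it early; the place on the way, in per cent of the stretch, is a second measure.

And how high is the transition state? The climb comes out as a barrier of 11.3 kcal/mol in electronic energy above the complex of the two partners at B3LYP-D3(BJ)/def2-SVP in the gas phase. Beside it stands a barrier of 14.8 kcal/mol in electronic energy above the complex of the two partners at ωB97M-V/def2-TZVP//B3LYP-D3(BJ)/def2-SVP in the gas phase.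

Along the path the bonds change in one stage.

Now go back to C4-C3 and O1-C9. At 97% of the stretch of the path in which the bonds change, the electronic energy at B3LYP-D3(BJ)/def2-SVP in the gas phase is 37.7 kcal/mol below the complex of the two partners, with C4-C3 at 1.56 Å (bond order 0.96), O1-C9 at 1.45 Å (1.00).

The point at 97% of that stretch is not the path's end: its energy stands 12.8 kcal/mol above the minimum at the product end of the path. The calculation gives a reaction energy that comes to -50.5 kcal/mol in electronic energy between the minima at the two ends of the path at B3LYP-D3(BJ)/def2-SVP in the gas phase.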